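Take the reactant end of the path and trust only what is drawn: `COc1ccc[c:6]([B-:4]2([N:8](C)[Cl:3])OCCO2)c1>>COc1ccc[c:6]([N:8](C)[B:4]2OCCO2)c1.[Cl-:3]`. On the left, B4 bears a formal negative charge and is joined to the ring carbon C6, to N8 and to the two oxygens of a five-membered ring that closes through two methylene groups. N8 has three neighbours there, namely B4, a methyl carbon and Cl3. The methoxy group stands meta to C6 on the benzene ring. On the right, N8 again has three neighbours, now B4, the methyl carbon and C6, while B4 is neutral with three bonds and Cl3 stands alone as chloride. Every atom on the left is found again on the right, and the formal negative charge has passed from B4 to Cl3. Three bonds are at stake, then. C6-N8 forms, C6-B4 breaks and N8-Cl3 breaks. The bond between boron and nitrogen is present on both sides, and the five-membered ring and the methoxy group are present on both sides as well.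

As drawn, from left to right, this step is a shift of carbon from boron to nitrogen with loss of chloride.

Distances and energies stand nowhere in the drawn structures, and they need terms of their own. Unless something else is named, barriers are counted from the minimum at the reactant end of the path and given in electronic energy, in a conductor-like polarizable continuum model of tetrahydrofuran, at B3LYP-D3(BJ)/ma-def2-SVP (with p functions on hydrogen); the geometries were optimised in that medium too. Likewise, by bond order is meant the Wiberg bond order in the IAO basis.

What do C6-N8, C6-B4 and N8-Cl3 measure at a point on the climb? 25% of the way along the stretch of the path in which the bonds change, the electronic energy at B3LYP-D3(BJ)/ma-def2-SVP (with p functions on hydrogen) in a conductor-like polarizable continuum model of tetrahydrofuran lies 10.5 kcal/mol above the minimum at the reactant end of the path; C6-N8 measures 2.25 Å (bond order 0.20), C6-B4 measures 1.71 Å (0.68), N8-Cl3 measures 2.33 Å (0.47).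

Where does the transition state lie? The transition state is reached at 30% of the stretch of the path in which the bonds change. And how far have the three bonds changed at that saddle point? At the transition state the three forming and breaking bonds stand, on average, at 36% of their change in bond order; under 40% counts as early and over 60% as late, so it is early; the per cent of the stretch measures something else, the place on the way. Along the path the bonds change in one stage.

How high is the barrier, and does a second level of theory put it at the same height? The calculation arrives at a barrier that comes to 10.8 kcal/mol above the minimum at the reactant end of the path, in electronic energy at B3LYP-D3(BJ)/ma-def2-SVP (with p functions on hydrogen) in a conductor-like polarizable continuum model of tetrahydrofuran. Beside it stands a barrier that comes to 21.0 kcal/mol above the minimum at the reactant end of the path, in electronic energy at ωB97M-V/def2-TZVP//B3LYP-D3(BJ)/ma-def2-SVP (with p functions on hydrogen) in a conductor-like polarizable continuum model of tetrahydrofuran.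

Past the transition state, what is left of C6-B4 and N8-Cl3, and what does C6-N8 measure? 97% of the way along the stretch of the path in which the bonds change, the electronic energy at B3LYP-D3(BJ)/ma-def2-SVP (with p functions on hydrogen) in a conductor-like polarizable continuum model of tetrahydrofuran lies 48.8 kcal/mol below the minimum at the reactant end of the path; C6-N8 measures 1.43 Å (bond order 1.00), C6-B4 measures 2.20 Å (0.06), N8-Cl3 measures 3.12 Å (0.01). The path goes on beyond the point at 97% of that stretch: the energy there is still 27.0 kcal/mol above the minimum at the product end of the path. For the step as drawn, the calculation gives a reaction energy of -75.8 kcal/mol between the minima at the two ends of the path, in electronic energy at B3LYP-D3(BJ)/ma-def2-SVP (with p functions on hydrogen) in a conductor-like polarizable continuum model of tetrahydrofuran. This step's reaction energy is better taken from ωB97M-V/def2-TZVP, which on the same geometries gives -67.7 kcal/mol.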